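How far along its path does the saddle point of the step below lie, and does this step go with its class?

The groups at the reacting atoms can be read off the drawn step, `CCC(=O)[C:7]1=[CH:5][CH:1]=[CH:3]C[CH2:4]1>>CCC(=O)[C:7]1=[CH:4]C[CH2:3][CH:1]=[CH:5]1`: a propanoyl group sits on C7, bound through its carbonyl carbon, and C7 carries no hydrogen. C5, C1 and C3 each bear one hydrogen in the reactant, and C4 bears two, one of them H4. Next to C3 and next to C4 stands the one ring carbon without a label, a methylene group that links these two atoms. The ethyl end of the propanoyl group and its oxygen carry no labels either. The reactant `CCC(=O)[C:7]1=[CH:5][CH:1]=[CH:3]C[CH2:4]1` is a six-membered carbon ring, and going round it one meets C7, C5, C1, C3, the methylene carbon and C4. Its double bonds are C7-C5 and C1-C3, joined through the single bond C5-C1, so C7, at one end of this diene, holds the ketone group. The product `CCC(=O)[C:7]1=[CH:4]C[CH2:3][CH:1]=[CH:5]1` has the same ring and the same side chain. Its double bonds are C4-C7 and C5-C1, joined through the single bond C7-C5, so the ketone group now stands on an inner carbon of the diene. C3 has become a methylene carbon that holds the former H4, and C4 keeps one hydrogen. The step drawn here, read from left to right, is a [1,5]-sigmatropic hydrogen shift.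

The account runs over six bonds. H4 travels from C4 to C3: H4-C4 breaks and H4-C3 forms, and these are the only bonds that appear or vanish. Counted along the chain C4, C7, C5, C1, C3, the hydrogen goes from one end to the other. Along that chain the double bonds shift: C4-C7 rises to a double bond, C5-C1 rises to a double bond, C7-C5 drops to a single bond and C1-C3 drops to a single bond. The methylene carbon and the propanoyl group keep their bonds as drawn.

How far a bond has come means the share that it has made of its change in Wiberg bond order between the path's two ends; energies are electronic, at B3LYP-D3(BJ)/def2-SVP, in the gas phase, counted from the minimum at the reactant end of the path. This step's barrier is 44.9 kcal/mol and its reaction energy +3.2 kcal/mol. The saddle point has H4-C3 at 1.50 Å (bond order 0.45) and H4-C4 at 1.52 Å (bond order 0.43). There the two forming and breaking bonds have come 51% of their way on the mean; in its class, 508 steps computed alike, the median is 49% and eight of ten lie between 47% and 51%: this step lies at the upper edge of that span, within a point of its end. Cut in two at their median reaction energy, -3.4 kcal/mol, these steps stand so: the half with the lower reaction energies has its saddle points at a median of 49%, the other half at 50%: within a point of each other: in this class the two halves do not part; this step is of the half with the higher reaction energies. Taken class by class, 87 classes computed alike: the classes' saddle points lie at a median of 27% in the third with the most downhill median reaction energies (-107.9 kcal/mol to -31.5 kcal/mol), 39% in the middle third, 51% in the third at the uphill end (-9.5 kcal/mol to +39.7 kcal/mol); this step's class, at -3.4 kcal/mol, belongs to the last third; for related steps textbooks know this direction, the more downhill the earlier the saddle point, as the Hammond postulate. On a next step of this step's class allow for 2 points to either side of the class's median: eight of ten or more of its steps lie within that.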